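`C=[N:4]C(C)=[CH2:6]`

N4 and C6 are the reacting atoms here, and a carbon bearing a methyl group stands between them in `C=[N:4]C(C)=[CH2:6]>>[H]/[C-:6]=C(\C)[NH+:4]=C`. A class here gathers steps in which the same bonds change; in this step a hydrogen-nitrogen bond forms and a carbon-hydrogen bond breaks; its fellow members are steps that start from one molecule, from two public data sets, recomputed here. For the class it counts which bonds change and which of them share an atom, nothing else in the molecule; no member has more than 9 non-hydrogen atoms.

Start with the reactant, an open chain of five non-hydrogen atoms: four carbons and one nitrogen, with no formal charge anywhere. N4 has two neighbours: a methylene carbon, joined to it by a double bond, and the methyl-bearing carbon, joined by a single bond. That methyl-bearing carbon is double-bonded to C6. C6 is a terminal methylene end, holding H6 and one other hydrogen. N4 and C6 have no bond to each other; they share the methyl-bearing carbon as a neighbour. H6 has to pass from C6 to N4 within this one molecule: N4-H6 forms and C6-H6 breaks. The step starts from one molecule and ends in one molecule. The new bond in the product is N4-H6, which gives N4 three neighbours and a formal positive charge. C6 is left with one hydrogen, two neighbours and a formal negative charge.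

Barriers from the minimum at the reactant end of the path, in electronic energy, in the gas phase, on geometries optimised at B3LYP-D3(BJ)/def2-SVP. 65.2 kcal/mol at B3LYP-D3(BJ)/def2-SVP, 68.3 kcal/mol at ωB97M-V/def2-TZVP: this step's barrier moves by +3.1 kcal/mol between the two. Among the 223 steps of its class computed alike the median move is -0.8 kcal/mol; between -2.2 kcal/mol and +1.9 kcal/mol lie eight of ten: this step lies over the upper end of that span. Here the allowance outweighs the class's median move, -0.8 kcal/mol; for a next step computed alike expect the barrier at ωB97M-V/def2-TZVP within 2.7 kcal/mol of its barrier at B3LYP-D3(BJ)/def2-SVP plus the class's median: in the class itself that held for eight of ten or more of the steps. Two distances for this step: 3.1 kcal/mol between its barriers at B3LYP-D3(BJ)/def2-SVP and at ωB97M-V/def2-TZVP as they stand, 3.9 kcal/mol once the median is added (64.4 kcal/mol): the latter is outside the allowance; for this one step adding the median widens the miss. This step is itself among the 223 steps counted.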